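I start from the drawings. The first molecule is `Cl[c:4]1o[cH:1][cH:2][cH:9]1`, a five-membered ring with one oxygen. C4 carries the chlorine and sits next to the ring oxygen. C1 sits on the other side of that oxygen and carries a hydrogen. C9 and C2 lie between them. The second molecule is `O=C1C=CC(=O)[CH:5]=[C:3]1F`, a six-membered ring with two carbonyl groups. C3 carries the fluorine, C5 carries a hydrogen, and each of them stands next to a carbonyl carbon.

Now the product, `O=C1C=CC(=O)[C@@H:5]2[C@@:4]3(Cl)O[C@H:1]([CH:2]=[CH:9]3)[C@:3]12F`. I read off the changes. C4-C5 forms. C1-C3 forms. That makes two new bonds. C4-C9 drops to a single bond, and C2-C1 drops to a single bond. C9-C2 rises to a double bond. C5-C3 drops to a single bond. The oxygen now bridges C4 and C1. At the saddle point the reacting atoms form a ring of six atoms, and the approach is endo.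

I need an energy now, and a convention for it. Here barriers are counted from the separated molecules; unless something else is named they are given in electronic energy, in the gas phase, at B3LYP-D3(BJ)/def2-SVP. The geometries come from that level, and every other level is a single point on them. How high is the barrier at the geometry's own level? The calculation finds a barrier in electronic energy above the separated molecules at B3LYP-D3(BJ)/def2-SVP in the gas phase that comes to 15.7 kcal/mol. What does the product side give? The same level has a reaction energy of -5.2 kcal/mol in electronic energy between the separate, relaxed molecules of the two sides at B3LYP-D3(BJ)/def2-SVP in the gas phase.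

What do the other levels say of this saddle point? I take one family by basis set. I begin with a barrier in electronic energy above the separated molecules at M06-2X/6-31G(d)//B3LYP-D3(BJ)/def2-SVP in the gas phase that comes to 15.2 kcal/mol. Against the home value, in electronic energy in the gas phase, the change from B3LYP-D3(BJ)/def2-SVP to M06-2X/6-31G(d)//B3LYP-D3(BJ)/def2-SVP moves the barrier, counted from the separated molecules, by 0.5 kcal/mol, which counts as about the same. Next comes a barrier in electronic energy above the separated molecules at M06-2X/6-311+G(d,p)//B3LYP-D3(BJ)/def2-SVP in the gas phase that comes to 15.0 kcal/mol. Here in electronic energy in the gas phase, the change from B3LYP-D3(BJ)/def2-SVP to M06-2X/6-311+G(d,p)//B3LYP-D3(BJ)/def2-SVP moves the barrier, counted from the separated molecules, by 0.7 kcal/mol, which counts as about the same. The third of the family has a barrier in electronic energy above the separated molecules at M06-2X/def2-TZVP//B3LYP-D3(BJ)/def2-SVP in the gas phase that comes to 19.0 kcal/mol. For this one, in electronic energy in the gas phase, the change from B3LYP-D3(BJ)/def2-SVP to M06-2X/def2-TZVP//B3LYP-D3(BJ)/def2-SVP raises the barrier, counted from the separated molecules, by 3.3 kcal/mol.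

Two levels remain. For one of them, in electronic energy in the gas phase, the change from B3LYP-D3(BJ)/def2-SVP to PBE0-D3(BJ)/def2-TZVP//B3LYP-D3(BJ)/def2-SVP moves the barrier, counted from the separated molecules, by 0.8 kcal/mol, which counts as about the same. For the other, in electronic energy in the gas phase, the change from B3LYP-D3(BJ)/def2-SVP to ωB97X-D/6-311+G(d,p)//B3LYP-D3(BJ)/def2-SVP raises the barrier, counted from the separated molecules, by 2.0 kcal/mol.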